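Take `c1[c:2]([c:3](-[n:8]2[c:6]3[cH:5]nnc(Nc4cc(C(NC5CC5)=O)ccc4C)c3c[n:4]2)[c:7]([F:1])cc1)F`, compound P, and start at the methyl group on its benzene ring. Across that ring sits a cyclopropyl amide, and beside the methyl group an amine nitrogen leads to a six-membered ring with two adjacent ring nitrogens. Fused to it is a five-membered ring in which N4 and N8 sit side by side, and N8 bonds to C3 of a difluorophenyl ring. A neural network potential named OrbMol v2 supplied both energies and geometries. Now take `c1(c(F)[c:14](F)[c:15]([c:11](c1F)[F:10])-[c:12]1[c:9]2c(c(n([n:13]1)CCCN1CCC(c3cc(ccc3)NC(=O)C)CC1)=O)cccc2)F`, compound Q, and start at the acetamide on its benzene ring. That ring also carries a piperidine, whose nitrogen sends a three-carbon chain to a ring nitrogen of a fused bicyclic system. A carbonyl sits beside that nitrogen, and at the far side of the same six-membered ring C12 bonds to C15 of a pentafluorophenyl ring. What do the two share at the moving part? The step, each time, is a rotation about the bond linking two aromatic rings, by way of the flat form. Both axes end on a fluorinated phenyl ring, and what differs is the other end: a nitrogen of a five-membered ring in compound P, a carbon of a six-membered ring in compound Q. Next to the axis of compound P, N4 is bare, C6 belongs to a fused ring, C7 bears a fluorine and C2 bears a fluorine. Of the four atoms beside the axis of compound Q, C14 bears a fluorine, C11 bears a fluorine, N13 is bare and C9 belongs to a fused ring. Follow compound P first: which atoms meet on the way over? In the flat form of compound P C6 lines up with C7, and N4 with C2. How far does the ring turn? The twist about N8-C3 of compound P is about 60° in the first minimum, 2° in the transition structure and about 65° in the second minimum. Where C6 of compound P passes C7, the nearest approach is H5···F1 at 1.97 Å. Counting starts at the first minimum, with gas-phase electronic energy. The calculation returns a barrier of 12.3 kcal/mol for compound P. A single starting conformer stands behind each barrier. The end minus the start of compound P is 0.0 kcal/mol, too little to call one the lower. The potential aims to copy ωB97M-V in def2-TZVPD. Turn now to compound Q and ask the same questions of it. In the flat form of compound Q C11 lines up with N13, and C14 with C9. The twist about C15-C12 of compound Q is about 60° in the first minimum, 16° at the saddle and about 60° in the second minimum. Where C11 of compound Q passes N13, the nearest approach is F10···N13 at 2.45 Å. You then read a climb of 19.8 kcal/mol to the saddle point for compound Q. One saddle point was computed in each molecule, and more may exist. The second minimum of compound Q sits 3.7 kcal/mol above the first. Set the two side by side and what do you get? Compound P passes over a barrier 7.5 kcal/mol lower than that of compound Q. Does that figure speak for the axis alone? These molecules differ in more than the groups next to the axis.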